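`C[N-:8][N+:7]#[C:3]C(F)(F)F.C[C:4]#[CH:2]>>C[n:8]1[n:7][c:3](C(F)(F)F)[cH:2][c:4]1C`

`C[N-:8][N+:7]#[C:3]c1ccc(F)cc1.C[C:4]#[CH:2]>>C[n:8]1[n:7][c:3](-c2ccc(F)cc2)[cH:2][c:4]1C`

One class holds both reactions shown: taken from left to right as drawn, either one is a 1,3-dipolar cycloaddition of a nitrile imine to an alkyne.

The single change between the trifluoromethyl member and the 4-fluorophenyl member is the group bonded to C3: a trifluoromethyl group in the one, a 4-fluorophenyl group in the other. On the left-hand side of each reaction stand two molecules. One is the nitrile imine, a chain of N8, N7 and C3 with a methyl group on N8, a negative formal charge on N8, a positive formal charge on N7 and a triple bond between N7 and C3. The other is the alkyne, with a triple bond between C2, which bears hydrogen, and C4, which bears a methyl group. On the right-hand side stands one molecule, a ring of five atoms running N8, N7, C3, C2, C4 and back to N8, with no formal charge. Two bonds are new there: C3-C2 and N8-C4. The triple bonds between N7 and C3 and between C2 and C4 are gone, and both atom pairs stay linked within the ring. The changed group stands directly on C3, an atom with a new bond: on the left beside the triple bond to N7, on the right in the ring position between N7 and C2.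

Reaction energies are ranked with their signs, the more negative being the lower, and not ranked at 1.0 kcal/mol or less apart; the structures of reactants and products were optimised once, at B3LYP-D3(BJ)/def2-SVP, and both levels use them; for both members the reaction energy is taken between the separate, relaxed molecules of the two sides, right-hand side less left-hand side; only the level changes; the reaction energies stay electronic and in the gas phase. The reaction energies at M06-2X/def2-TZVP are -114.7 kcal/mol (the trifluoromethyl member) and -110.0 kcal/mol (the 4-fluorophenyl member), so that the trifluoromethyl member lies 4.7 kcal/mol lower. Taken at ωB97M-V/def2-TZVP, the reaction energy is -117.9 kcal/mol in the trifluoromethyl member's case and -113.7 kcal/mol in the 4-fluorophenyl member's, so that the trifluoromethyl member lies 4.2 kcal/mol lower. The difference, the 4-fluorophenyl member's reaction energy less the trifluoromethyl member's, is itself a reaction energy: that of a formal exchange, the 4-fluorophenyl member's reaction run forwards and the trifluoromethyl member's run backwards. The trifluoromethyl member's reaction energy shifts by -3.2 kcal/mol between M06-2X/def2-TZVP and ωB97M-V/def2-TZVP; the 4-fluorophenyl member's shifts by -3.7 kcal/mol: the difference goes from +4.7 kcal/mol to +4.2 kcal/mol, a change of 0.5 kcal/mol. In this class, where 114 pairs of 136 reactions are counted, a pair's difference changes by a median of 0.3 kcal/mol, against 4.3 kcal/mol for a reaction energy alone, both as sizes; in eight pairs out of ten the change is 0.6 kcal/mol or less; a lower member is named at M06-2X/def2-TZVP in 89 pairs; at ωB97M-V/def2-TZVP that member stays lower in 85, gives way in none, and the call is too close in 4; this pair is part of that count. Given a further pair from this class, the difference at M06-2X/def2-TZVP serves as the estimate at ωB97M-V/def2-TZVP, to within 0.6 kcal/mol eight times out of ten; of the 89 ranked pairs the ranking survives in 85; for a single reaction energy the median shift is 4.3 kcal/mol, two times the difference's 0.3 kcal/mol or more; what is measured is the change of level, not the error of either level. Held against that rule, this pair's difference changes by 0.5 kcal/mol, within the rule's 0.6 kcal/mol; at M06-2X/def2-TZVP as at ωB97M-V/def2-TZVP, the lower reaction energy belongs to the trifluoromethyl member.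

How often such an estimate holds was counted on some computed cases of the class; for further cases it may hold less often.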